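`COc1ccccc1[C:5]1=[C:2](C#N)[C@H:4]2O[C@@H:1]1[CH:8]=[CH:6]2>>COc1ccccc1[C:5]#[C:2]C#N.o1[cH:4][cH:6][cH:8][cH:1]1`

`COC(=O)[C:5]1=[C:2](C#N)[C@H:4]2O[C@@H:1]1[CH:8]=[CH:6]2>>COC(=O)[C:5]#[C:2]C#N.o1[cH:4][cH:6][cH:8][cH:1]1`

The pair shown is made of two reactions of a single class: from left to right as drawn, a retro-Diels-Alder loss of an alkyne from a 7-oxanorbornadiene to a furan each time.

The single change between the two structures is the group on C5: a 2-methoxyphenyl group in the 2-methoxyphenyl member, a methoxycarbonyl group in the methoxycarbonyl member. On the left-hand side of each reaction stands one bicyclic molecule, in which an oxygen bridge joins C1 and C4, one double bond joins C5 and C2, and another joins C6 and C8. On the right-hand side stand two molecules: a furan, whose five-membered ring holds C1, C4, C6, C8 and the oxygen atom, and an alkyne, whose triple bond joins C5 and C2 and which carries the cyano group on C2. In both reactions two bonds break, C4-C2 and C1-C5. C5-C2, a double bond on the left-hand side, is a triple bond on the right-hand side. With the furan drawn in alternating bonds, C4-C6 and C8-C1 are double bonds where the left-hand side has single ones, and C6-C8 is a single bond where the left-hand side has a double one. The changed group is bonded to C5 on both sides, directly on an atom whose bonds change. On the left-hand side C1 and C2 are each one atom away from the group; on the right-hand side C2 is, and the group belongs to the alkyne.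

Only the kind of energy changes; level and medium stay B3LYP-D3(BJ)/def2-SVP and the gas phase; the structures of reactants and products were optimised once, at B3LYP-D3(BJ)/def2-SVP, and their harmonic frequencies come from that level too; a difference of 1.0 kcal/mol or less is too close to call; above that, the lower reaction energy is the more negative or less positive one; for both members the reaction energy is taken between the separate, relaxed molecules of the two sides, right-hand side less left-hand side; the conditions behind a free energy are an ideal gas at 1 atm for each molecule, and 298.15 K; both reactions split one molecule into two; the entropy gained with the new free motion enters only the free energy, with a minus sign.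

In electronic energy, 13.8 kcal/mol is computed as the reaction energy of the 2-methoxyphenyl member, 19.7 kcal/mol as that of the methoxycarbonyl member; the difference comes to 5.9 kcal/mol, and the lower value belongs to the 2-methoxyphenyl member.

The 2-methoxyphenyl member has a reaction energy of -2.8 kcal/mol in free energy, the methoxycarbonyl member one of 3.6 kcal/mol, so that the 2-methoxyphenyl member lies 6.4 kcal/mol lower.

On paper, the methoxycarbonyl member's reaction forwards and the 2-methoxyphenyl member's backwards add up to an exchange, whose energy is the methoxycarbonyl member's reaction energy less the 2-methoxyphenyl member's.

On going from electronic energy to free energy the reaction energy of the 2-methoxyphenyl member shifts by -16.6 kcal/mol, the one of the methoxycarbonyl member by -16.1 kcal/mol: the difference goes from +5.9 kcal/mol to +6.4 kcal/mol, a change of 0.5 kcal/mol.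

The count for this class covers 202 pairs built from 157 reactions: one reaction energy shifts by 15.3 kcal/mol and a pair's difference by 0.3 kcal/mol (median sizes); in eight pairs out of ten the difference changes by 1.3 kcal/mol at most; a lower member can be named in electronic energy in 108 pairs: in free energy the same member is lower in 94, the other in none, and the call is too close in 14; this pair was itself counted.

If a further pair from the class is to be judged, estimate the difference in free energy by the one in electronic energy; eight times out of ten the two lie within 1.3 kcal/mol; the ranking is kept in 94 of 108 ranked pairs; the 0.3 kcal/mol of a difference compares with 15.3 kcal/mol for a reaction energy on its own: at least double; the counts compare one setting with the other and give no verdict on the harmonic treatment.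

For this pair the rule is off by 0.5 kcal/mol, a miss within the 1.3 kcal/mol that covers eight pairs in ten; the ranking is the same both times: the 2-methoxyphenyl member lies lower in electronic energy and in free energy.

How often such an estimate holds was counted on some computed cases of the class; for further cases it may hold less often.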